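Start with the drawing, and trust nothing else yet: `CC(C)(C)[C:7](=[O:1])[N-:2][N+:4]#[C:8]c1ccc(Br)cc1>>CC(C)(C)[c:7]1[o:1][c:8](-c2ccc(Br)cc2)[n:4][n:2]1`. On the left, C7 carries a tert-butyl group, a double bond to O1 and a single bond to N2. N2 bears a formal negative charge and is bonded to N4. N4 bears a formal positive charge and a triple bond to C8, and C8 carries a bromophenyl ring. The chain runs O1, C7, N2, N4, C8, with O1 and C8 at its two ends and three atoms between them.

As drawn, from left to right, this step is a ring closure of an N-acyl nitrile imine to a 1,3,4-oxadiazole.

The molecule on the right holds a five-membered ring. Its members, in order, are O1, C7, N2, N4 and C8; the bromophenyl ring stays on C8 and the tert-butyl group stays on C7. C8-O1 is the new bond as drawn. In the same drawing, C7-O1 drops to a single bond, N2-C7 rises to a double bond and N4-C8 drops from a triple to a double bond. The formal charges on N2 and N4 are gone on the right.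

All of that is drawing. What the path does takes calculation, and its terms come here: unless something else is named, an energy here is an electronic energy at B3LYP-D3(BJ)/def2-SVP in the gas phase and a barrier is counted from the minimum at the reactant end of the path. In the same way, bond orders are Wiberg bond orders in the IAO basis and charges are IAO charges. Open are how high the path climbs, where its transition state lies and how far C8-O1 has come at that place.

Where do C8 and O1 stand on the climb, and at what energy? At 25% of the stretch of the path in which the bonds change, the electronic energy at B3LYP-D3(BJ)/def2-SVP in the gas phase is 6.2 kcal/mol above the minimum at the reactant end of the path, with C8-O1 at 2.35 Å (bond order 0.19). How high, then, is the barrier for this closure? The climb comes out as a 6.2 kcal/mol barrier at B3LYP-D3(BJ)/def2-SVP in the gas phase, in electronic energy, above the minimum at the reactant end of the path, with a 4.8 kcal/mol barrier at ωB97M-V/def2-TZVP//B3LYP-D3(BJ)/def2-SVP in the gas phase, in electronic energy, above the minimum at the reactant end of the path beside it.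

And the transition state: where on the stretch does it lie? The transition state comes at 30% of the stretch of the path in which the bonds change. How far has the forming bond come at that saddle point? Early or late is judged here by the bond order: the forming bond has come 16% of its way at the transition state (early under 40%, late over 60%), which makes it early; the place on the way, in per cent of the stretch, is a second measure. The path has a single stage.

At what place does C8-O1 reach the middle of its change? C8-O1 reaches half of its change at 63% of the stretch of the path in which the bonds change.

Now O1 and C8 once more, past the top: how strong a bond stands between them, and where is the energy? At 77% of the stretch of the path in which the bonds change, the electronic energy at B3LYP-D3(BJ)/def2-SVP in the gas phase is 6.0 kcal/mol below the minimum at the reactant end of the path, with C8-O1 at 1.73 Å (bond order 0.74). Note that at 77% of that stretch the path is not yet at its end: the energy there lies 27.1 kcal/mol above the minimum at the product end of the path. The calculation puts the step at a -33.1 kcal/mol reaction energy at B3LYP-D3(BJ)/def2-SVP in the gas phase, in electronic energy, between the minima at the two ends of the path. With the geometries unchanged, a better level, ωB97M-V/def2-TZVP, gives this step a reaction energy of -42.9 kcal/mol.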